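Look at the open chain `C/[C:1](=[CH:7]/[CH:9]=[CH2:6])[CH:8]=[CH2:5]` before anything else. Six labelled carbons run in a row from C5 through C8, C1, C7 and C9 to C6. The two ends, C5 and C6, are plain methylene ends. C8, C7 and C9 each bear one hydrogen, and C1 alone bears a methyl group. Three double bonds are drawn along that chain, with a single bond between each pair of them.

What has to happen to reach `C[C:1]1=[CH:8][CH2:5][CH2:6][CH:9]=[CH:7]1`? C6-C5 forms, and that is the only new bond; nothing is broken outright. C9-C7 and C1-C8 each rise to a double bond. C6-C9, C7-C1 and C8-C5 each drop to a single bond. The product as drawn is a six-membered ring with two double bonds next to each other, and C5 and C6 have become saturated carbons in it.

What would you say from the drawings alone? The forecaster reasoned that the six electrons would shift around the loop of carbons through a single pericyclic transition state. It reasoned that ring closure and the shift of the double bonds should go hand in hand, so that the path would run smoothly with no intermediate. The forecaster judged that the saddle point should sit about midway along the way. For the barrier, the forecaster thought that delocalisation around the loop would keep the cost moderate, and it expected the methyl group to trim it slightly.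

Now walk along the path with me. Two conventions come with us: by bond order is meant the Wiberg bond order in the IAO basis, by charge the IAO charge, and what follows is electronic energy at B3LYP-D3(BJ)/def2-SVP in the gas phase wherever nothing else is named, with each barrier counted from the minimum at the reactant end of the path.

Keep your eye on the two methylene ends on the way up: at 24% of the stretch of the path in which the bonds change the electronic energy at B3LYP-D3(BJ)/def2-SVP in the gas phase is 13.2 kcal/mol above the minimum at the reactant end of the path, with C6-C5 at 2.57 Å (bond order 0.13).

Where is the top? In the calculation, the transition state lies at 50% of the stretch of the path in which the bonds change. On that location, the blind forecast that the transition state would be central holds: judged by how far the bond changes have come, the transition state is central.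

How high is it? The summit stands for a 19.7 kcal/mol barrier in electronic energy above the minimum at the reactant end of the path at B3LYP-D3(BJ)/def2-SVP in the gas phase. Single-point energies on the same geometries yield a 23.9 kcal/mol barrier in electronic energy above the minimum at the reactant end of the path at ωB97M-V/def2-TZVP//B3LYP-D3(BJ)/def2-SVP in the gas phase. As for the height, the blind forecast of 29.0 kcal/mol for the barrier in electronic energy above the minimum at the reactant end of the path at B3LYP-D3(BJ)/def2-SVP in the gas phase was 9.3 kcal/mol too high.

Past the top, look again at the same pair of carbons: at 74% of the stretch of the path in which the bonds change the electronic energy at B3LYP-D3(BJ)/def2-SVP in the gas phase is 9.9 kcal/mol above the minimum at the reactant end of the path, with C6-C5 at 1.98 Å (bond order 0.80).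

And the overall course of the path? The blind forecast that the path would run in one stage holds: the path has a single stage.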